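`CN[CH:5]=[O:2].C[CH:9](C)[NH:4]O`

Let me look at what sits where. C5 is the carbonyl carbon of the formamide. It carries a methylamino group and a hydrogen, and O2 is double-bonded to it. In the other molecule, N4 carries a hydroxyl and a hydrogen. Its neighbour C9 bears two methyl groups and a hydrogen, so C9 is a secondary carbon. Here is the reaction as drawn: `CN[CH:5]=[O:2].C[CH:9](C)[NH:4]O>>CN[CH:5]([O:2][CH:9](C)C)[NH:4]O`.

I read the changes off the two sides. N4-C5 forms. C9-O2 forms. C9-N4 breaks. C5-O2 drops to a single bond. So C9 moves from N4 to O2, and N4 ends up on C5. No hydrogen changes its place. The hydroxyl stays on N4 and the methylamino group stays on C5. That is my list of changes, and I commit to it. At the transition state the reacting atoms C5, O2, C9 and N4 form a ring of four atoms.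

What would one expect from these structures alone? The forecaster reasoned that the transfer of C9 would be the hard part. It expected O2 to attack C9 from the same side that N4 leaves. The forecaster judged that such a front-side displacement at a carbon with two methyls should be very costly. It assumed that a weakly nucleophilic amide oxygen would add to that cost. It thought that the methylamino group would make C5 less electrophilic. It argued that no acid or base would be there to help. It concluded that the step should lie beyond thermal reach.

On the sequence the forecaster expected the nitrogen addition to come first. It reasoned that O2 would need to build negative charge before it could reach for C9. The forecaster expected O2 to arrive on C9 in concert with the departure of N4. It concluded that the path should run in two stages, the nitrogen addition and then the alkyl shift. It pictured the transition state as central, with C9 midway between N4 and O2.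

Now I walk the path from the reactant end. One thing I settle at once: energies are given in electronic energy at B3LYP-D3(BJ)/def2-SVP in the gas phase, unless something else is named, and a barrier is counted from the complex of the two partners. And for the bonds: the bond orders are of Wiberg's kind, in the IAO basis.

What do I look at in the molecule? Three distances tell me where the atoms stand: N4-C5, C9-O2 and C9-N4. I read all three at a point on the climb. 25% into the stretch of the path in which the bonds change, the electronic energy at B3LYP-D3(BJ)/def2-SVP in the gas phase stands at 20.9 kcal/mol above the complex of the two partners; N4-C5 is 1.84 Å long (bond order 0.45), C9-O2 is 2.83 Å long (0.00), C9-N4 is 1.50 Å long (0.94).

Where does the transition state lie? The transition state lies at 75% of the stretch of the path in which the bonds change. The blind forecast that the transition state would be central does not hold: judged by how far the bond changes have come, the transition state is late.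

How high is that saddle point? The climb comes to a barrier of 72.4 kcal/mol in electronic energy above the complex of the two partners at B3LYP-D3(BJ)/def2-SVP in the gas phase. Beside it stands a barrier of 75.9 kcal/mol in electronic energy above the complex of the two partners at ωB97M-V/def2-TZVP//B3LYP-D3(BJ)/def2-SVP in the gas phase. The blind forecast of 52.0 kcal/mol for the barrier in electronic energy above the complex of the two partners at B3LYP-D3(BJ)/def2-SVP in the gas phase came out 20.4 kcal/mol too low.

Now the sequence of the bonds. Along the path N4-C5 changes before C9-O2, and along the path C9-N4 lags behind N4-C5. As to the pair on C9, the blind forecast that the two bonds would change together along the path has the numbers leaning against it: they put the breaking of C9-N4 ahead of the forming of C9-O2, though not by enough on every measure for a firm call. The forecast that the path would run in two stages does not hold: the path has a single stage.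

Next I want the same three distances at a point further on. 75% into the stretch of the path in which the bonds change, the electronic energy at B3LYP-D3(BJ)/def2-SVP in the gas phase stands at 72.4 kcal/mol above the complex of the two partners; N4-C5 is 1.52 Å long (bond order 0.86), C9-O2 is 2.17 Å long (0.33), C9-N4 is 2.25 Å long (0.36).

The point at 75% of that stretch is not the path's end: its energy stands 56.4 kcal/mol above the minimum at the product end of the path.

The calculation gives a reaction energy of 16.0 kcal/mol in electronic energy between the minima at the two ends of the path at B3LYP-D3(BJ)/def2-SVP in the gas phase.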